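`CCOc1cccc[n:7]1.N#C[CH2:1][Br:4]`

Let us look at the board. Next to the ring nitrogen N7 we see a carbon that carries an ethoxy group, and on the methylene carbon C1 we see a cyano group and Br4. We write the whole step out: `CCOc1cccc[n:7]1.N#C[CH2:1][Br:4]>>CCOc1cccc[n+:7]1[CH2:1]C#N.[Br-:4]`. The new bond N7-C1 forms and C1-Br4 breaks in the same step. On the right we have a formal positive charge on N7 and a free bromide.

As drawn, from left to right, this step is a Menshutkin-type alkylation of an azine at nitrogen by an alkyl halide.

What should the structures alone lead us to expect? The forecaster judged the nitrogen a moderate nucleophile. It reasoned that the ethoxy group should feed electron density into the ring and raise the nucleophilicity of N7, but it was probably mistaken about that gain, since the inductive pull of a neighbouring alkoxy group tends to make a pyridine nitrogen less nucleophilic. It reasoned that the same group should also hinder the approach to N7. The forecaster expected the supposed gain and the hindrance to roughly cancel. The forecaster judged C1 a good electrophile. It thought the cyano group should ease the saddle point by spreading the partial negative charge on C1. Bromide should be a capable leaving group, and the polar medium should help the charge growing on Br4. The forecaster concluded that the barrier should sit somewhat below that of an unactivated alkyl bromide. For the overall energy, the forecaster reasoned that a new nitrogen-carbon bond, a stabilised cation and a solvated anion should leave the products beneath the reactants. It assumed that the continuum should pay for separating the ions.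

Now we need a common scale for everything we write up here. Energies are given in electronic energy at ωB97M-V/def2-TZVP//B3LYP-D3(BJ)/ma-def2-SVP (with p functions on hydrogen) in a conductor-like polarizable continuum model of acetonitrile, unless something else is named, and a barrier is counted from the separated molecules; the geometries were optimised in that medium too.

For this saddle point the calculation gives a barrier of 19.1 kcal/mol in electronic energy above the separated molecules at ωB97M-V/def2-TZVP//B3LYP-D3(BJ)/ma-def2-SVP (with p functions on hydrogen) in a conductor-like polarizable continuum model of acetonitrile. As for the climb, the blind forecast of 18.0 kcal/mol for the barrier in electronic energy above the separated molecules at ωB97M-V/def2-TZVP//B3LYP-D3(BJ)/ma-def2-SVP (with p functions on hydrogen) in a conductor-like polarizable continuum model of acetonitrile came out 1.1 kcal/mol too low, which counts as a hit.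

Next we hold the structures still and let only the level of theory vary across the board. With the saddle point and the minima on both sides kept as optimised at B3LYP-D3(BJ)/ma-def2-SVP (with p functions on hydrogen), the barrier in electronic energy above the separated molecules in a conductor-like polarizable continuum model of acetonitrile comes to 11.3 kcal/mol at B3LYP-D3(BJ)/ma-def2-SVP (with p functions on hydrogen), 12.3 kcal/mol at B3LYP-D3(BJ)/def2-TZVP, 15.3 kcal/mol at PBE0-D3(BJ)/def2-TZVP, 19.4 kcal/mol at ωB97X-D/def2-TZVP and 19.1 kcal/mol at ωB97M-V/def2-TZVP.

Now we turn to where the step leads, with the cation and the bromide on the right of our drawing. The calculation finds a reaction energy of -11.3 kcal/mol in electronic energy between the separate, relaxed molecules of the two sides at ωB97M-V/def2-TZVP//B3LYP-D3(BJ)/ma-def2-SVP (with p functions on hydrogen) in a conductor-like polarizable continuum model of acetonitrile. On that balance of the two sides, the blind forecast of -8.0 kcal/mol for the reaction energy in electronic energy between the separate, relaxed molecules of the two sides at ωB97M-V/def2-TZVP//B3LYP-D3(BJ)/ma-def2-SVP (with p functions on hydrogen) in a conductor-like polarizable continuum model of acetonitrile came out 3.3 kcal/mol too high. The path closes on a reaction energy of -15.2 kcal/mol in electronic energy between the minima at the two ends of the path at ωB97M-V/def2-TZVP//B3LYP-D3(BJ)/ma-def2-SVP (with p functions on hydrogen) in a conductor-like polarizable continuum model of acetonitrile. The same two minima show a reaction energy of -19.5 kcal/mol in electronic energy between the minima at the two ends of the path at B3LYP-D3(BJ)/ma-def2-SVP (with p functions on hydrogen) in a conductor-like polarizable continuum model of acetonitrile.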